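Which bonds have to be made between the labelled atoms, and which bonds give up order? Read them off the reaction as drawn: `C=CC[N+:9](=[CH2:6])[O-:5].C[C:1]([N+](=O)[O-])=[CH2:8]>>C=CC[N:9]1[CH2:6][C@@:1](C)([N+](=O)[O-])[CH2:8][O:5]1`. As drawn, from left to right, this step is a 1,3-dipolar cycloaddition of a nitrone to an alkene.

Take the nitrone. N9 carries a positive formal charge and has three neighbours: the methylene carbon C6, joined by a double bond; O5, joined by a single bond and carrying the negative formal charge; and the allyl group. The carbon-carbon double bond of that allyl group carries no label and stays as drawn on both sides of the arrow.

Now the alkene. What sits at its reacting atoms? C1 bears a methyl group and a nitro group, and its double bond runs to C8, a methylene end.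

What has to happen between these two molecules? Two bonds form: C6-C1 joins the nitrone's carbon to the substituted alkene carbon, and O5-C8 joins the nitrone's oxygen to the methylene end of the alkene. C6-N9 drops to a single bond. C1-C8 drops to a single bond as well.

Which atoms does the saddle point gather? The reacting atoms C1, C6, N9, O5 and C8 form a ring of five atoms there, and the transition state is endo.

The product holds a new five-membered ring, closed by the two new bonds. In it N9 is neutral and bears the allyl group, O5 is neutral, and C1 is a stereocentre bearing the methyl group, the nitro group, C6 and C8.

Geometries from B3LYP-D3(BJ)/def2-SVP; on them electronic energies in the gas phase, barriers from the complex of the two partners. At B3LYP-D3(BJ)/def2-SVP the saddle point lies 1.1 kcal/mol below the separated molecules and above the complex to which they first bind, 11.8 kcal/mol below them: the barriers here count from that complex. The depth of the complex is no sharp number here: in a double-zeta basis close partners borrow each other's basis functions, and that lowers both the complex and the transition state by a few kcal/mol against the separated molecules. Between B3LYP-D3(BJ)/def2-SVP and ωB97M-V/def2-TZVP this step's barrier moves by +1.9 kcal/mol: from 10.7 kcal/mol to 12.6 kcal/mol. Of its class 386 steps are computed alike: for them that move has a median of +2.8 kcal/mol, and eight of ten lie between +1.4 kcal/mol and +4.1 kcal/mol: this step lies inside that span. In eight of ten or more of these steps the class's median, added to the barrier at B3LYP-D3(BJ)/def2-SVP, gave the barrier at ωB97M-V/def2-TZVP to within 1.4 kcal/mol: on a next step of the class computed alike allow for that much. This step's own sum, 13.5 kcal/mol, misses its barrier at ωB97M-V/def2-TZVP by 0.9 kcal/mol: within the allowance; taken as it is, the barrier at B3LYP-D3(BJ)/def2-SVP misses that at ωB97M-V/def2-TZVP by 1.9 kcal/mol; this step is itself among the 386 steps counted.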